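`O=[C:3]=[CH:1]/[CH:4]=[CH:7]\[CH:9]=[CH:2]\C1OCCO1`

One bond to make, C3-C2, and none to break outright, in `O=[C:3]=[CH:1]/[CH:4]=[CH:7]\[CH:9]=[CH:2]\C1OCCO1>>O=[C:3]1[CH:1]=[CH:4][CH:7]=[CH:9][C@H:2]1C1OCCO1`. The step drawn here, read from left to right, is a six-electron ring closure of a dienylketene to a cyclohexa-2,4-dienone.

The left side is an open chain. C3 carries the oxygen and is double-bonded to C1, and these two atoms form the ketene end. C1 is joined to C4, C4-C7 is drawn double with C1 and C9 cis across it, C7 is joined to C9, and C9-C2 is drawn double. C2, at the other end of the chain, carries a hydrogen and a five-membered ring of three carbons and two oxygens, bonded through the carbon that stands between the two oxygens. The right side is a six-membered ring of C3, C1, C4, C7, C9 and C2, and the new bond C3-C2 closes it. On the product side, C3-C1, C4-C7 and C9-C2 each drop to a single bond, while C1-C4 and C7-C9 each rise to a double bond. C3 is a ring ketone carbon, bonded to C1 and C2 besides its oxygen. C2 has four different partners: its hydrogen, C9, C3 and the carbon between the two oxygens. It is drawn with a defined configuration.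

By reaction energy is meant the difference between the minima at the two ends of the path; the energies are electronic, in the gas phase; both levels are run on one set of geometries, from B3LYP-D3(BJ)/def2-SVP. The reaction energy of this step is -29.7 kcal/mol at B3LYP-D3(BJ)/def2-SVP, -26.6 kcal/mol at B3LYP-D3(BJ)/def2-TZVP; the shift is +3.1 kcal/mol. For this class (67 counted steps), the same change of level shifts the reaction energy by +2.7 kcal/mol in the median, by +2.2 kcal/mol to +3.1 kcal/mol in eight of ten; among those counted, this step lies at the upper end of that span. For a further step of this class, the class's rule gives that step's reaction energy at B3LYP-D3(BJ)/def2-TZVP as the one at B3LYP-D3(BJ)/def2-SVP plus 2.7 kcal/mol, with a margin of 0.5 kcal/mol, as far as that span reaches from the median; what the margin covers is the shift's spread among the counted steps, not the error of either level. Applied to this step, the rule turns -29.7 kcal/mol into -27.0 kcal/mol (plus 2.7 kcal/mol); the value computed at B3LYP-D3(BJ)/def2-TZVP is -26.6 kcal/mol, a gap of 0.4 kcal/mol, inside the margin.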